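`C[C:7]#[N+:3][O-:5].O=[N+]([O-])/[CH:6]=[CH:4]/C1CC1>>C[C:7]1=[N:3][O:5][C@@H:4](C2CC2)[C@@H:6]1[N+](=O)[O-]`

`C[C:7]#[N+:3][O-:5].CC/[CH:4]=[CH:6]/[N+](=O)[O-]>>CC[C@@H:4]1[O:5][N:3]=[C:7](C)[C@H:6]1[N+](=O)[O-]`

One class holds both reactions shown: taken from left to right as drawn, either one is a 1,3-dipolar cycloaddition of a nitrile oxide to an alkene.

Both reactions start from the same nitrile oxide, in which C7 carries a methyl group and is triply bonded to N3, and N3 is bonded to O5. In the cyclopropyl member and in the ethyl member alike, the partner on the left-hand side is an alkene: C6 bears a nitro group and is double-bonded to C4. On the right-hand side of each reaction stands a single molecule, with a ring of five atoms running through O5, N3, C7, C6 and C4 and back to O5. Two new bonds close that ring, C7-C6 and O5-C4, and the left-hand side has neither of them. C6-C4 is double on the left-hand side and single on the right-hand side; C7-N3 is triple on the left-hand side and double on the right-hand side. The one group that differs stands on C4: a cyclopropyl ring in the cyclopropyl member, an ethyl group in the ethyl member. On the left-hand side it is attached to C4 as an alkene carbon, on the right-hand side to C4 as a ring carbon bonded to O5, and so on each side it stands on an atom whose bonds change.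

The four numbers rest on the structures optimised at B3LYP-D3(BJ)/def2-SVP; right-hand side less left-hand side, taken between the separate, relaxed molecules of the two sides: that is either member's reaction energy; lower means further towards the negative; at 1.0 kcal/mol or less apart, two reaction energies are too close to call; what is compared throughout is the electronic reaction energy in the gas phase.

The cyclopropyl member's reaction energy at B3LYP-D3(BJ)/def2-SVP amounts to -39.6 kcal/mol, the ethyl member's to -41.9 kcal/mol; the two differ by 2.3 kcal/mol, with the ethyl member the lower.

The cyclopropyl member has a reaction energy of -45.9 kcal/mol at ωB97M-V/def2-TZVP, the ethyl member one of -47.7 kcal/mol: a difference of 1.8 kcal/mol, and the ethyl member lies lower.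

On paper, the ethyl member's reaction forwards and the cyclopropyl member's backwards add up to an exchange, whose energy is the ethyl member's reaction energy less the cyclopropyl member's.

From B3LYP-D3(BJ)/def2-SVP to ωB97M-V/def2-TZVP, -6.3 kcal/mol is the shift of the cyclopropyl member's reaction energy and -5.8 kcal/mol that of the ethyl member's; the difference reads -2.3 kcal/mol at B3LYP-D3(BJ)/def2-SVP and -1.8 kcal/mol at ωB97M-V/def2-TZVP and so changes by 0.5 kcal/mol.

From 1,017 reactions of this class 935 pairs were formed and counted: the median sizes are 7.1 kcal/mol for the shift of a reaction energy and 0.5 kcal/mol for the change of a difference; in eight pairs out of ten the change stays at 1.1 kcal/mol or less; of 676 pairs with a lower member at B3LYP-D3(BJ)/def2-SVP, that member is still the lower at ωB97M-V/def2-TZVP in 588, the other one in none, and the call is too close in 88; the pairs counted for the class include this pair.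

In the case of one more pair from this class, take the difference at ωB97M-V/def2-TZVP to be its value at B3LYP-D3(BJ)/def2-SVP: within 1.1 kcal/mol of that value eight times out of ten; of the 676 ranked pairs the ranking survives in 588; for a single reaction energy the median shift is 7.1 kcal/mol: at least twice a difference's 0.5 kcal/mol; whether either level is right in itself, these counts do not say.

This pair's own difference changes by 0.5 kcal/mol between the two settings, within the rule's 1.1 kcal/mol; the ranking is the same both times: the ethyl member lies lower at B3LYP-D3(BJ)/def2-SVP and at ωB97M-V/def2-TZVP.

How often such an estimate holds was counted on some computed cases of the class; for further cases it may hold less often.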